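Here is the problem on our whiteboard: `C#[C:6][CH2:7][OH:1].CN(C)[C:8](O)=[O:4]>>[O:1]=[CH2:7].C#[C:6][C:8](O)(N(C)C)[OH:4]`. We want the barrier and the reaction energy of this step, in the following convention. The RGD1 data set reports no path followed from this saddle point at a DFT level; it assigned the saddle point to this reaction with a trained classifier. The saddle point and the energies are the set's: electronic energies at B3LYP-D3/TZVP in the gas phase, each side as the set optimised it, each molecule on its own. Ours, at B3LYP-D3(BJ)/def2-SVP on the set's geometries, are the bond orders (Wiberg, IAO basis) and the IAO charges. How high is the climb, and where does the product side stand?

We begin with the structures. In `C#[C:6][CH2:7][OH:1]`, the methylene carbon C7 carries the alkynyl carbon C6 on one side and the hydroxyl oxygen O1, with H1, on the other. In `CN(C)[C:8](O)=[O:4]`, C8 is the carbonyl carbon and O4 its doubly bonded oxygen. Comparing both sides, we see that C6-C8 forms and H1-O4 forms, while C7-C6 breaks and O1-H1 breaks. C7-O1 rises to a double bond, and C8-O4 drops to a single bond. The atoms O1, H1, O4, C8, C6 and C7 close a ring of six atoms at the transition state.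

What does that ring look like? The optimised saddle point shows lengths of 2.23 Å for C6-C8 and 1.02 Å for H1-O4 and 2.36 Å for C7-C6 and 1.53 Å for O1-H1 at the transition state. How far has each of the four bonds come? On the two breaking bonds, at the transition state, O1-H1 and C7-C6 are about equally far along. On the two new bonds, the bond order of H1-O4 at the transition state, 0.67, is larger than that of C6-C8, 0.30. In shares of change, C6-C8 stands at 31% of its change in bond order at the transition state, and H1-O4 stands at 79% of its change in bond order. Where does that place the saddle point between the two sides? We find that the four forming and breaking bonds have made 67% of their change in bond order on average, and this is a late transition state.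

Now the energies we were asked for. For the climb, the calculation gives a barrier of 54.1 kcal/mol above the separate reactants. For the balance between the two sides we have a 36.4 kcal/mol reaction energy. The way back has a 17.7 kcal/mol reverse barrier above the separate products.

In short: a barrier of 54.1 kcal/mol above the separate reactants at B3LYP-D3/TZVP; a reaction energy of 36.4 kcal/mol at B3LYP-D3/TZVP.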